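The reactant side shows two molecules. One is an ester of the acid that carries an acetyl group on its carboxyl carbon; the ester oxygen holds a carbon drawn with a negative charge, double-bonded to a positively charged amino nitrogen. The other is dihydrogen. `CC(=O)C(=O)O[C-:1]=[NH2+:8].[H][H]>>CC(=O)C(=O)O[CH2:1][NH2:8]` In the product that carbon is a methylene group between the ester oxygen and a neutral amino group. C1-Ha and C1-Hb form, and Ha-Hb breaks.

In the computed path, at the reactant end of the path the two partners lie side by side in one complex.

In the order reactant end of the path, transition state, product end, the bonds that change have these Wiberg orders (IAO basis, at B3LYP-D3(BJ)/def2-SVP): C1-Ha 0.00, 0.66, 0.94; C1-Hb 0.00, 0.54, 0.93; Ha-Hb 0.99, 0.26, 0.00; C1-N8 1.58, 1.30, 1.12.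

Ha-Hb is the bond of dihydrogen itself, and C1-Hb is one of the two new bonds to the carbon that sits between oxygen and nitrogen. In the calculation, among the bonds that form or break the one furthest along at the transition state is Ha-Hb, which breaks, at 74% of its change in bond order; the one least far along is C1-Hb, which forms, at 58%. A synchronicity of 1 would mean that the bonds that form or break (C1-Ha, C1-Hb and Ha-Hb) have all gone through the same share of their change in bond order at the transition state; it is 0.93, and the bonds that only change their order are not counted in it.

Atom by atom, the IAO charge, at B3LYP-D3(BJ)/def2-SVP, in e at the reactant end of the path, the transition state, the product end: N8 -0.36, -0.44, -0.52; C1 -0.02, 0.03, 0.06; Ha 0.02, 0.18, 0.14; Hb -0.03, -0.12, 0.15.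

Ha is one of the two hydrogen atoms that arrive as dihydrogen and end on the methylene carbon, next to the amino group. By the computed charges, the largest shift toward positive charge among the named atoms on the way to the transition state is Ha's: 0.16 e.

For the addition of dihydrogen across this one carbon atom the calculation gives a barrier in electronic energy above the separated molecules at ωB97M-V/def2-TZVP//B3LYP-D3(BJ)/def2-SVP in the gas phase that comes to 39.1 kcal/mol.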